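Notes to self, starting from what sits on the reacting atoms in `CC[C:4]#[N+:5][N-:6]C.[CH:8]#[CH:1]>>CC[c:4]1[n:5][n:6](C)[cH:1][cH:8]1`. C4 carries an ethyl group, attached through its methylene carbon, and is drawn with a triple bond to N5. N5 carries no group of its own: it stands between C4 and N6 and bears the formal positive charge. N6 bears the formal negative charge and a methyl group. In the other molecule, `[CH:8]#[CH:1]`, C8 and C1 each carry one hydrogen and are joined by a triple bond.

The step drawn here, read from left to right, is a 1,3-dipolar cycloaddition of a nitrile imine to an alkyne.

The atoms to keep in view are the chain C4, N5, N6 in one molecule and the pair C8, C1 in the other. Two bonds form: C4-C8 and N6-C1. Each joins an end of the chain to an end of the alkyne. The new bond C4-C8 links the carbon bearing the ethyl group to a carbon bearing a hydrogen. The new bond N6-C1 links the nitrogen bearing the methyl group to a carbon bearing a hydrogen. The two ends of the alkyne are alike as drawn, so it makes no difference which carbon is called C8. The two ends of the chain differ: one is a carbon, the other a nitrogen.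

N5 takes part in neither new bond, and the two nitrogens stay bonded to each other. C4-N5 is a triple bond in the reactant and a ring bond in the product, and C8-C1 goes the same way. Nothing is lost on the way: no hydrogen moves, no group leaves, and every atom of the two reactants ends up in the product.

The product, `CC[c:4]1[cH:8][cH:1][n:6](C)[n:5]1`, holds a five-membered ring and is drawn with no formal charges. Going round it: C4, N5, N6, C1, C8, and back to C4. The ethyl group stays on C4, now between N5 and C8. The methyl group stays on N6, now between N5 and C1. C1 and C8 each keep their hydrogen.

Energies are electronic, at B3LYP-D3(BJ)/def2-SVP in the gas phase, counted from the complex of the two partners; how far a bond has come means the share made of its change in Wiberg bond order between the path's two ends. This step's barrier is 10.3 kcal/mol and its reaction energy -106.8 kcal/mol. The saddle point has C4-C8 at 2.37 Å (bond order 0.21) and N6-C1 at 2.43 Å (bond order 0.19). 15%: so far, on the mean, the two forming bonds have come at the saddle point; over 149 steps of the class, computed alike, the median is 15%, and the middle eight tenths run from 13% to 17%: this step lies inside that span. Halved at the median of their reaction energies, -107.9 kcal/mol, these steps show a median of 14% at the saddle points of the more downhill half and of 16% in the other half: 2 points apart, the more downhill half the less far along, but step by step the tie is weak (a correlation of +0.44 between reaction energy and progress; under +0.50): in this class the two halves do not part clearly; this step is of the less downhill half. Beside two other classes computed alike, from the most downhill on, each with its median reaction energy and the median of how far the bonds have come at its saddle points: this step's own class, 149 steps: -107.9 kcal/mol, 15%; 434 steps of the kind a 1,3-dipolar cycloaddition of an azide to an alkene: -21.0 kcal/mol, 35%; 409 steps of the kind a retro-hetero-Diels-Alder loss of carbon dioxide from a 3,6-dihydro-2-pyranone to a diene: -0.4 kcal/mol, 53%. A next step of this step's class has 2 points to allow for around the class's median: eight of ten or more of its steps keep within that.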